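At the reactant end of the path, before any bond has started to change, there are two separate molecules, and the whole change as drawn is `C[C:8](=[CH2:2])[CH:3]=[O:5].C1C[CH:4]=[CH:1]O1>>C[C:8]1=[CH:3][O:5][C@@H:4]2CCO[C@@H:1]2[CH2:2]1`. As drawn, from left to right, this step is a hetero-Diels-Alder reaction of a heterodiene with an alkene.

What is the heterodiene here? It is `[CH2:2]=[C:8](C)[CH:3]=[O:5]`, and its four reacting atoms run in a chain: C2, C8, C3, O5. C2 is a terminal methylene carbon, joined to C8 by a double bond. C8 carries a methyl group and is joined to C3 by a single bond. C3 is the aldehyde carbon: it bears one hydrogen and is joined to O5 by a double bond. O5 ends the chain and carries nothing else.

What is the alkene? It is `[CH:4]1=[CH:1]OCC1`, a five-membered ring with one oxygen and one double bond, which joins C1 and C4. Each of these two carbons bears one hydrogen. The ring oxygen sits directly on C1, and a ring methylene group sits directly on C4. A second methylene group completes the ring between that first one and the oxygen.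

Which bonds are new? Two bonds form. C2-C1 joins the methylene end of the heterodiene to the alkene carbon that carries the ring oxygen. O5-C4 joins the aldehyde oxygen to the alkene carbon that carries the ring methylene group.

What becomes of the bonds already there? None of them breaks as drawn; four of them change their order. C1-C4 drops to a single bond. C3-O5 drops to a single bond. C2-C8 drops to a single bond. C8-C3 rises to a double bond.

What stands at the product end? The product is `C[C:8]1=[CH:3][O:5][C@@H:4]2CCO[C@@H:1]2[CH2:2]1`. A new six-membered ring runs through C8, C3, O5, C4, C1 and C2, with one oxygen and one double bond in it. It shares the C1-C4 bond with the old five-membered ring. The methyl group is still on C8, and C3 still bears its hydrogen. Each of the two shared carbons now carries an oxygen: C1 the ring oxygen of the alkene partner, C4 the atom O5.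

What lies between the two ends? At the saddle point the reacting atoms form a ring of six atoms, and the shape is exo. How far have the two new bonds come there, and where does that place stand among steps of the same class?

A bond's progress is the share made of its change in Wiberg bond order from end to end of the path; the energies, electronic, in the gas phase, at B3LYP-D3(BJ)/def2-SVP, count from the complex of the two partners. The barrier comes to 25.7 kcal/mol, the reaction energy to -21.5 kcal/mol. At the saddle point C2-C1 measures 2.06 Å (bond order 0.45) and O5-C4 measures 2.13 Å (bond order 0.31). There the two forming bonds have come 39% of their way on the mean; in its class, 165 steps computed alike, the median is 35% and eight of ten lie between 28% and 42%: this step lies inside that span. Of these steps the half with a reaction energy of -29.0 kcal/mol or under has its saddle points at a median of 30%, the other half at 39%: in this class the bonds have come less far at the saddle points of the more downhill steps; this step is of the less downhill half. Taken class by class, 87 classes computed alike: the classes' saddle points lie at a median of 27% in the third with the most downhill median reaction energies (-107.9 kcal/mol to -31.5 kcal/mol), 39% in the middle third, 51% in the third at the uphill end (-9.5 kcal/mol to +39.7 kcal/mol); this step's class, at -29.0 kcal/mol, belongs to the middle third; for related steps textbooks know this direction, the more downhill the earlier the saddle point, as the Hammond postulate. Of every 100 steps of this step's class 63 have the bond in C2-C1's place further along at the saddle point, 0 the one in O5-C4's place, and in 37 the two are level or no call can be made; for this step no call can be made. Within 7 points of the median of this step's class: there lie eight of ten or more of its steps, and so much a next step of the class has to allow for; less far the more downhill that next step is.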